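Begin with the groups on the four-membered ring, in the reaction as drawn: `CC(=O)O[C:1]1=[CH:7][C:8](=O)[C@H:3]1C#N>>CC(=O)O/[C:1]([CH:7]=[C:8]=O)=[CH:3]/C#N`. As drawn, from left to right, this step is an electrocyclic ring opening of a cyclobutenone to a vinylketene.

What sits on the four ring carbons? C1 carries the acetoxy group through its ester oxygen, and it shares the ring's double bond with C7. C7 bears one hydrogen and no other group. C8 is the ketone carbon, joined to C7 on one side and to C3 on the other. C3 is the saturated ring carbon: it bears one hydrogen and the cyano group, and it is a stereocentre as drawn. You therefore have the acetoxy group on one end of the ring's double bond, the ketone carbon joined to the other end, and the cyano group on the carbon that links C8 to C1.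

Which bonds change? Walk around the ring and you meet four bonds, and all four are involved. C8-C3 breaks, and that opens the ring. C8-C7 rises to a double bond. C1-C3 rises to a double bond. C7-C1 drops to a single bond. The acetoxy group and the cyano group stay on their carbons, and the ketone oxygen stays on C8.

What is new in the product? It is an open chain with a ketene unit at C7 and C8, and a new double bond between C1 and C3, drawn with the acetoxy oxygen and the cyano group trans across it. C3, a stereocentre in the reactant, is now an alkene carbon bearing its hydrogen and the cyano group.

Counted from the minimum at the reactant end of the path: electronic energies, gas phase, geometries from B3LYP-D3(BJ)/def2-SVP throughout. The barrier of this step: 19.8 kcal/mol at B3LYP/def2-SVP; 18.9 kcal/mol at B3LYP-D3(BJ)/def2-SVP; the move, -0.9 kcal/mol. For that change the class's median is -0.6 kcal/mol over 95 steps computed alike; eight of ten lie between -1.0 kcal/mol and -0.3 kcal/mol; this step lies inside that span. The barrier at B3LYP/def2-SVP with the class's median added came within 0.4 kcal/mol of the barrier at B3LYP-D3(BJ)/def2-SVP in eight of ten or more of these steps: allow for as much on a next step of the class. For this step too the sum came within the allowance: 19.2 kcal/mol, 0.3 kcal/mol from its barrier at B3LYP-D3(BJ)/def2-SVP; with nothing added the two barriers lie 0.9 kcal/mol apart; this step is one of the 95 steps counted.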